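`FC(F)[C:3]#[N+:8][S-:1].C[C:4](c1c(F)c(F)c(F)c(F)c1F)=[O:2]`

The bonds to make are C3-C4 and S1-O2, and the reaction as drawn is `FC(F)[C:3]#[N+:8][S-:1].C[C:4](c1c(F)c(F)c(F)c(F)c1F)=[O:2]>>C[C@:4]1(c2c(F)c(F)c(F)c(F)c2F)[C:3](C(F)F)=[N:8][S:1][O:2]1`. As drawn, from left to right, this step is a 1,3-dipolar cycloaddition of a nitrile sulfide to a carbonyl group. This way round is one of two ways in which these two partners could add; calculation alone does not settle which way such partners take in an experiment.

The nitrile sulfide on the left is a chain of three atoms: C3, N8 and S1. C3 carries a difluoromethyl group and has a triple bond to N8. N8 bears a formal positive charge, and S1, at the end of the chain, bears a formal negative charge. Its partner is a ketone. C4 is the carbonyl carbon, with a double bond to O2, and it carries a methyl group and a pentafluorophenyl ring with five fluorines.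

On the right stands a single molecule built around a five-membered ring, which reads C4, C3, N8, S1, O2 and back to C4. The new carbon-carbon bond C3-C4 joins one end of the nitrile sulfide to the carbonyl carbon. The new bond S1-O2 joins the sulfur end to the carbonyl oxygen and closes the ring. Nothing is drawn as breaking outright. C4-O2 drops to a single bond. C3-N8 is drawn as a triple bond on the left and a double bond on the right. The product carries no formal charges. C4 has four different groups on the product side: the methyl group, the pentafluorophenyl ring, C3 and O2. The product is drawn as one configuration at that carbon.

One set of geometries, optimised at B3LYP-D3(BJ)/def2-SVP, serves both levels; a reaction energy is the difference between the separate, relaxed molecules of the two sides; all energies are electronic energies in the gas phase. This step's reaction energy is -20.4 kcal/mol at B3LYP-D3(BJ)/def2-SVP and -18.9 kcal/mol at B3LYP-D3(BJ)/def2-TZVP, a shift of +1.5 kcal/mol. Over 67 counted steps of this class, the shift has its median at +3.0 kcal/mol; +2.2 kcal/mol to +3.8 kcal/mol holds eight of ten; this step is not among those counted; it lies under that span. For a further step in this class, the reaction energy at B3LYP-D3(BJ)/def2-TZVP is estimated as the one at B3LYP-D3(BJ)/def2-SVP plus 3.0 kcal/mol, usually to within 0.8 kcal/mol, as far as that span reaches from the median; the margin tells how well the one level can stand in for the other in this class, not how accurate either is. Worked on this step, -20.4 kcal/mol plus 3.0 kcal/mol makes -17.4 kcal/mol, where B3LYP-D3(BJ)/def2-TZVP gives -18.9 kcal/mol, a gap of 1.5 kcal/mol, outside the margin; taken over unchanged, the value at B3LYP-D3(BJ)/def2-SVP would lie just as far, 1.5 kcal/mol, from the one at B3LYP-D3(BJ)/def2-TZVP.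

How often such an estimate holds was counted on some computed cases of the class; for further cases it may hold less often.

On the same geometries the more reliable ωB97M-V/def2-TZVP gives this step a reaction energy of -31.2 kcal/mol.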